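`C1COC(/[CH:5]=[CH:8]/[CH2:4][O:3][CH:9]=[CH2:1])O1`

The bonds that change lie in a ring of six reacting atoms, which runs C1, C9, O3, C4, C8, C5 and is closed at the transition state in a chair. The reactant `C1COC(/[CH:5]=[CH:8]/[CH2:4][O:3][CH:9]=[CH2:1])O1` is an allyl vinyl ether. The vinyl part is C1 and C9, drawn with a double bond, and C9 is bonded to O3. The allyl part begins at the methylene carbon C4 on O3 and continues through the double bond between C8 and C5. C5 also carries the five-membered dioxolane ring, whose atoms take no part in the bond changes. In the product `C1COC([C@@H:5]([CH2:1][CH:9]=[O:3])[CH:8]=[CH2:4])O1` the chain is joined differently. C1-C5 forms, and O3-C4 breaks. C9-O3 rises to a double bond and gives the aldehyde group, while C4-C8 rises to a double bond and gives a terminal vinyl group. C1-C9 drops to a single bond, and C8-C5 drops to a single bond. C5 becomes a stereocentre that holds the dioxolane ring, the vinyl group and the chain with the aldehyde.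

The drawn structures fix the two ends and leave several things open. How far apart are C1 and C5 near the reactant end of the path? Where on the path does the transition state lie, and how high is it? How far has each of the two sigma bonds come there? Does the path hold an intermediate?

Two conventions come first. For every statement on how far a bond has come, the bond orders are of Wiberg's kind, in the IAO basis. For the energies, what follows is electronic energy at B3LYP-D3(BJ)/def2-SVP in the gas phase wherever nothing else is named, with each barrier counted from the minimum at the reactant end of the path.

Near the reactant end the distance across the open side of the ring and the state of the ether bond are the things to look at: at 5% of the stretch of the path in which the bonds change the electronic energy at B3LYP-D3(BJ)/def2-SVP in the gas phase is 14.0 kcal/mol above the minimum at the reactant end of the path, with C1-C5 at 2.61 Å (bond order 0.06), O3-C4 at 1.50 Å (0.86).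

The next question is where the top of the path lies. In the calculation, the transition state lies at 39% of the stretch of the path in which the bonds change. Its height comes out as a barrier of 25.7 kcal/mol in electronic energy above the minimum at the reactant end of the path at B3LYP-D3(BJ)/def2-SVP in the gas phase. A single-point energy on the same geometry yields a barrier of 31.4 kcal/mol in electronic energy above the minimum at the reactant end of the path at ωB97M-V/def2-TZVP//B3LYP-D3(BJ)/def2-SVP in the gas phase.

At the top, the two sigma bonds are compared through their bond orders, and at the transition state, O3-C4 is further along than C1-C5. As for the progress of all the changes, judged by how far the bond changes have come, the transition state is central. On the question of an intermediate, the path runs in one stage.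

What remains is the product end, where the new carbon-carbon distance and the separation of O3 from C4 are the quantities to inspect: at 96% of the stretch of the path in which the bonds change the electronic energy at B3LYP-D3(BJ)/def2-SVP in the gas phase is 4.9 kcal/mol below the minimum at the reactant end of the path, with C1-C5 at 1.65 Å (bond order 0.90), O3-C4 at 2.41 Å (0.04).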